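I start from the drawn step: `Cl/[C:6](=[CH:3]\CCCC[CH:9]=[CH2:4])[CH:5]=[CH2:1]>>Cl[C:6]1=[CH:5][CH2:1][CH2:4][C@@H:9]2CCCC[C@@H:3]21`.

Chlorine sits on C6, and C6 stands between C3 and C5. C5 carries C1, a terminal methylene end. C4 is the other terminal methylene end, and it hangs on C9. C3 and C9 each hold one hydrogen, and a chain of four methylene groups links them.

As drawn, from left to right, this step is an intramolecular Diels-Alder reaction.

Two bonds must form: C3-C9 and C1-C4. C6-C5 rises to a double bond. C3-C6, C5-C1 and C9-C4 each drop to a single bond. I count the rings of the product. There are two six-membered rings sharing C3-C9. One holds C1, C4, C9, C3, C6 and C5. The other holds C3, C9 and the four chain carbons. The chlorine stays on C6.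

The geometries come from B3LYP-D3(BJ)/def2-SVP. The saddle point and the minima on both sides are optimised there, and every other level is a single point on those geometries. At the saddle point the ring fusion is cis. I now have three questions. How high is the barrier at the geometry's own level? What do the other levels give for this same saddle point? How far does each one lie from the geometry's own number?

Unless the sentence names something else, read every energy as electronic energy at B3LYP-D3(BJ)/def2-SVP in the gas phase and every barrier as measured from the reactant at its lowest located minimum.

I take the barriers now. The calculation gives the step a barrier of 20.9 kcal/mol at B3LYP-D3(BJ)/def2-SVP in the gas phase, in electronic energy, above the reactant at its lowest located minimum. A single point on the same geometries gives a barrier of 25.0 kcal/mol at M06-2X/6-311+G(d,p)//B3LYP-D3(BJ)/def2-SVP in the gas phase, in electronic energy, above the reactant at its lowest located minimum. The next one has a barrier of 26.3 kcal/mol at M06-2X/def2-TZVP//B3LYP-D3(BJ)/def2-SVP in the gas phase, in electronic energy, above the reactant at its lowest located minimum. The third single point comes to a barrier of 26.6 kcal/mol at ωB97X-D/6-311+G(d,p)//B3LYP-D3(BJ)/def2-SVP in the gas phase, in electronic energy, above the reactant at its lowest located minimum.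

Now the reaction energies, in the same order. The step comes with a -41.9 kcal/mol reaction energy at B3LYP-D3(BJ)/def2-SVP in the gas phase, in electronic energy, between the reactant and the product, each at its lowest located minimum. Next stands a -43.5 kcal/mol reaction energy at M06-2X/6-311+G(d,p)//B3LYP-D3(BJ)/def2-SVP in the gas phase, in electronic energy, between the reactant and the product, each at its lowest located minimum. Then comes a -41.7 kcal/mol reaction energy at M06-2X/def2-TZVP//B3LYP-D3(BJ)/def2-SVP in the gas phase, in electronic energy, between the reactant and the product, each at its lowest located minimum. The third single point has a -45.6 kcal/mol reaction energy at ωB97X-D/6-311+G(d,p)//B3LYP-D3(BJ)/def2-SVP in the gas phase, in electronic energy, between the reactant and the product, each at its lowest located minimum.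

That leaves the distance of each single point from the geometry's own number, and I keep the same order. For the first single point, with B3LYP-D3(BJ)/def2-SVP as the reference, M06-2X/6-311+G(d,p)//B3LYP-D3(BJ)/def2-SVP gives a barrier, counted from the reactant at its lowest located minimum, that is 4.1 kcal/mol higher, in electronic energy in the gas phase. For the second, with B3LYP-D3(BJ)/def2-SVP as the reference, M06-2X/def2-TZVP//B3LYP-D3(BJ)/def2-SVP gives a barrier, counted from the reactant at its lowest located minimum, that is 5.4 kcal/mol higher, in electronic energy in the gas phase. And for the third, with B3LYP-D3(BJ)/def2-SVP as the reference, ωB97X-D/6-311+G(d,p)//B3LYP-D3(BJ)/def2-SVP gives a barrier, counted from the reactant at its lowest located minimum, that is 5.7 kcal/mol higher, in electronic energy in the gas phase.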